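Look at the five-membered ring of the product, the ring in which the bonds change; here is the step that closes it: `CC(=O)[C:7]#[N+:8][O-:6].CS(=O)(=O)[C:1](C)=[CH2:3]>>CC(=O)[C:7]1=[N:8][O:6][CH2:3][C@:1]1(C)S(C)(=O)=O`. The step drawn here, read from left to right, is a 1,3-dipolar cycloaddition of a nitrile oxide to an alkene.

What are the two molecules on the left? One is `CC(=O)[C:7]#[N+:8][O-:6]`, the nitrile oxide. Its reacting chain runs C7, N8, O6: a carbon triple-bonded to a positively charged nitrogen, and that nitrogen singly bonded to a negatively charged oxygen. You will find an acetyl group on C7. The other is `[CH2:3]=[C:1](C)S(C)(=O)=O`, the alkene, whose double bond joins C1 and C3. C1 bears a methyl group and a methylsulfonyl group, and C3 is a methylene end. What stands on the right? One molecule, `CC(=O)[C:7]1=[N:8][O:6][CH2:3][C@:1]1(C)S(C)(=O)=O`, with no formal charges in it. Which bonds are new? Two bonds form: C7-C1 joins the carbon of the nitrile oxide to the substituted alkene carbon, and O6-C3 joins the oxygen to the methylene end. And what do you see happen to the multiple bonds? C7-N8 drops to a double bond, and C1-C3 drops to a single bond. C1 is a stereocentre in the product, drawn with one definite configuration.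

The class is one in which two molecules become one; geometries, harmonic frequencies and energies are all computed at B3LYP-D3(BJ)/def2-SVP in the gas phase; each reaction energy is the difference between the separate, relaxed molecules of the two sides: what the product side has, less what the reactant side has; free energies are for ideal gases at 298.15 K, each species at 1 atm. This step has an electronic reaction energy of -50.2 kcal/mol; in free energy it stands at -31.6 kcal/mol: a correction of +18.6 kcal/mol. Two molecules end as one, so free motion has turned into vibration: the entropy term alone comes to +15.6 kcal/mol; the remaining +3.0 kcal/mol of the correction comes from zero-point energy and thermal enthalpy. Leaving the class aside and counting all 22,021 computed steps in which two molecules become one, none larger than 28 non-hydrogen atoms, the median of the corrections is +18.1 kcal/mol and four in five fall between +16.1 kcal/mol and +19.7 kcal/mol; a step of an unknown class can go by this: add 18.1 kcal/mol to its electronic reaction energy, give or take 2.0 kcal/mol. The margin is too narrow for some kinds of joining, though, whose correction is only about 15 kcal/mol. In this one class 1,539 steps are counted: median correction +17.3 kcal/mol, four fifths of them between +15.4 kcal/mol and +18.5 kcal/mol; this step lies over that range. For a further step of the class: add 17.3 kcal/mol to its electronic reaction energy to obtain the one in free energy; margin 1.9 kcal/mol, that range's farthest reach from its median; the margins told here describe the correction's spread, not the reaction energy's accuracy. Here the rule by the count of molecules yields -32.1 kcal/mol and the calculation -31.6 kcal/mol: a gap of 0.5 kcal/mol, inside that rule's margin of 2.0 kcal/mol. With the class known, -50.2 kcal/mol plus 17.3 kcal/mol comes to -32.9 kcal/mol, which leaves 1.3 kcal/mol to the computed -31.6 kcal/mol, inside the class's margin of 1.9 kcal/mol; the nearer estimate is the coarser one; since the class's margin is the longer side of the class's range, a step beyond the end nearer the median can still lie inside that margin.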